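I start with what hangs on the atoms that have to react. On the azide, `CC(C)(C)[N:3]=[N+:6]=[N-:2]`, the chain runs N3, N6, N2. A tert-butyl group sits on N3, so the carbon next to N3 carries three methyl groups. N6 carries the formal plus charge and N2 the formal minus charge, and N2 has no other neighbour. On the alkene, `C[C:9]([N+](=O)[O-])=[CH2:1]`, the two carbons of the double bond are dressed differently. C9 carries a methyl group and a nitro group. C1 is a plain methylene end, with two hydrogens and nothing else besides C9.

Put the two partners side by side and the drawing reads `CC(C)(C)[N:3]=[N+:6]=[N-:2].C[C:9]([N+](=O)[O-])=[CH2:1]>>CC(C)(C)[N:3]1[N:6]=[N:2][C@:9](C)([N+](=O)[O-])[CH2:1]1`. As drawn, from left to right, this step is a 1,3-dipolar cycloaddition of an azide to an alkene. Two bonds form, N3-C1 and N2-C9: the nitrogen with the tert-butyl group goes onto the methylene end, and the bare end of the azide goes onto the carbon with the methyl and nitro groups. C1-C9 drops to a single bond, and N3-N6 drops to a single bond. The product, `CC(C)(C)[N:3]1[CH2:1][C@@:9](C)([N+](=O)[O-])[N:2]=[N:6]1`, is a ring of five atoms. C9 now carries four different groups: the methyl group, the nitro group, N2 and C1. The tert-butyl group stays on N3, which has C1 and N6 as its other neighbours.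

That much the drawing gives; the energies and distances take a calculation. Here the level is B3LYP-D3(BJ)/def2-SVP in the gas phase, energies are told in electronic energy and a barrier is measured from the complex of the two partners, save where something else is named. The charges are IAO charges and the bond orders are of Wiberg's kind, in the IAO basis.

Look at N3 and C1, and at N2 and C9, near the start of the stretch. 1% of the way along the stretch of the path in which the bonds change, the electronic energy at B3LYP-D3(BJ)/def2-SVP in the gas phase lies 7.3 kcal/mol above the complex of the two partners; N3-C1 measures 2.50 Å (bond order 0.07), N2-C9 measures 2.75 Å (0.03).

Where on the way does the transition state, with N3, N6, N2, C9 and C1 in its ring, lie? The transition state lies at 47% of the stretch of the path in which the bonds change. How high is the barrier to joining N3 to C1 and N2 to C9? The calculation finds a barrier that comes to 18.4 kcal/mol in electronic energy above the complex of the two partners at B3LYP-D3(BJ)/def2-SVP in the gas phase. Beside it stands a barrier that comes to 20.6 kcal/mol in electronic energy above the complex of the two partners at ωB97M-V/def2-TZVP//B3LYP-D3(BJ)/def2-SVP in the gas phase. How far have N3-C1 and N2-C9 come there, going by bond order? The two forming bonds have made 36% of their change in bond order at the transition state, on average: by that measure (under 40% early, over 60% late) it is early; where it lies on the way, in per cent of the stretch, is another measure. The path has a single stage.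

On the product side of the transition state, look again at N3-C1 and N2-C9. 73% of the way along the stretch of the path in which the bonds change, the electronic energy at B3LYP-D3(BJ)/def2-SVP in the gas phase lies 7.6 kcal/mol above the complex of the two partners; N3-C1 measures 1.72 Å (bond order 0.78), N2-C9 measures 1.95 Å (0.62). The point at 73% of that stretch is not the path's end: its energy stands 25.6 kcal/mol above the minimum at the product end of the path. The step carries a -18.0 kcal/mol reaction energy in electronic energy between the minima at the two ends of the path at B3LYP-D3(BJ)/def2-SVP in the gas phase.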